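Each reactant carries an isopropyl group on a carbon that also holds one hydrogen, and that carbon is doubly bonded to a second carbon, which is in turn doubly bonded to oxygen. The two reactants are thus two molecules of one ketene, `CC(C)C=C=O`, and only the labels tell them apart. The reaction as drawn is `CC(C)[CH:3]=[C:4]=O.CC(C)[CH:2]=[C:1]=O>>CC(C)[C@@H:3]1[C:4](=O)[C@@H:2](C(C)C)[C:1]1=O`. In one molecule C3 bears the isopropyl group and the hydrogen, and C4 is the ketene carbon, bonded to C3 and to oxygen. In the other molecule C2 and C1 hold the matching positions. C4 and C1 each have two double bonds and carry neither hydrogen nor an alkyl group.

The product `CC(C)[C@H:3]1[C:1](=O)[C@H:2](C(C)C)[C:4]1=O` is a four-membered carbon ring. Carbons that bear an isopropyl group alternate around it with carbonyl carbons, and the two carbonyl groups stand opposite each other. The connections in this ring tell which atoms meet. C3 is bonded to C1, and C4 is bonded to C2: the isopropyl-bearing carbon of each molecule has joined the ketene carbon of the other. Read around the ring, the order is C3, C4, C2, C1 and back to C3. Two bonds form, C3-C1 and C4-C2. C3-C4 drops to a single bond, and so does C2-C1. Each oxygen stays doubly bonded to its carbon, and each isopropyl group and hydrogen stays on its carbon. C3 and C2 end with four neighbours each, C4 and C1 with three.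

How high is the barrier to this pairing of two ketene molecules?

No structure was relaxed in a solvent: each number there rests on single points at the gas-phase geometries and is set against the gas phase; energies are electronic, at B3LYP-D3(BJ)/def2-SVP, the barrier counted from the complex of the two partners; 0.5 kcal/mol or less counts as about the same. The calculation finds a barrier of 17.8 kcal/mol in the gas phase for this step. For acetonitrile, the conductor-like model lowers the barrier by 6.7 kcal/mol; SMD lowers it by 6.6 kcal/mol. For toluene, the conductor-like model lowers the barrier by 3.5 kcal/mol; SMD lowers it by 2.8 kcal/mol. Of the two solvents in the conductor-like model, acetonitrile gives the lower barrier, by 3.2 kcal/mol. By charge is meant the IAO charge. The labelled atoms as drawn are the isopropyl-bearing carbons C3 and C2 and the ketene carbons C4 and C1, and at them the new bonds C3-C1 and C4-C2 form and C3-C4 and C2-C1 drop to single bonds. At the transition state the labelled atoms bear 0.18 e less charge, signs aside, than at the reactant end of the path. Of every 100 steps computed alike whose labelled atoms bear over 0.10 e less charge, signs aside, at the transition state, acetonitrile in the conductor-like model lowers the barrier in 31, leaves it about the same in 37 and raises it in 32: this step is one of the 31 with the lower barrier; in SMD acetonitrile lowers this step's barrier.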